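What could the forecaster see? Only the drawn structures, the two bonds that change, and what was being asked. No energy, no distance, no geometry of the saddle point. I put myself in the same seat and read the drawing.

The reaction is `N[N@@H+:3]([O-:7])[CH3:6]>>N[NH:3][O:7][CH3:6]`. In the reactant `N[N@@H+:3]([O-:7])[CH3:6]`, N3 carries a formal positive charge and O7 a formal negative charge. N3 is bonded to O7, to the methyl carbon C6, to a hydrogen and to an amino group. In the product `N[NH:3][O:7][CH3:6]`, the formal charges are gone and the methyl carbon is bonded to oxygen. Two bonds change. C6-N3 breaks. C6-O7 forms. N3 and O7 are bonded to each other in both drawings, so the three reacting atoms make a ring of three atoms at the transition state.

Now the forecaster's line of thought. The forecaster pictured the methyl carbon as a bridge between N3 and O7. It reasoned that a saturated carbon partly bonded to two heteroatoms at once would be awkward, so the barrier should not be small. The forecaster thought that the amino group would loosen the breaking bond and that the oxide oxygen would reach for C6 readily. It reasoned that the gas phase would leave the charged reactant high, and that the neutral product should lie below it. That release of energy, the forecaster argued, should pull the transition state toward the reactant. It also reasoned that the ring of three atoms would keep both partial bonds stretched to like lengths. The forecaster concluded that the bridge would be roughly symmetric, with the breaking bond expected to be the shorter of the two. Its guess for the look of the transition state was central.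

I turn to the geometry. The calculation gives 1.91 Å for C6-O7 and 1.81 Å for C6-N3 at the transition state. To read how much bonding is in those contacts I need a definition: the bond orders are of Wiberg's kind, in the IAO basis and the charges are IAO charges, at B3LYP-D3(BJ)/def2-SVP on the data set's geometries. With that in hand, the calculation gives a bond order of 0.41 for C6-O7 at the transition state and a bond order of 0.50 for C6-N3. On how far each has come: C6-O7 stands at 37% of its change in bond order, and C6-N3 stands at 46% of its change in bond order. On the pair: the two forming and breaking bonds have made 42% of their change in bond order on average. The charges on the three ring atoms come out as 0.00 e on N3, -0.15 e on C6 and -0.58 e on O7.

Next I need energies, and a convention for them: the level is B3LYP-D3/TZVP in the gas phase and the energies are given in electronic energy, unless something else is named; a barrier is counted from the reactant as the data set optimised it on its own. The saddle point and the energies, at B3LYP-D3/TZVP, come from the RGD1 data set, which assigned the saddle point to this reaction with a trained classifier and reports no path followed from it at a DFT level; ours, on the data set's geometries, are the bond orders and charges, at B3LYP-D3(BJ)/def2-SVP. For the climb the calculation gives a barrier of 63.7 kcal/mol in electronic energy at B3LYP-D3/TZVP in the gas phase (above the reactant as the data set optimised it on its own). Between the two sides it gives a reaction energy of -7.3 kcal/mol in electronic energy at B3LYP-D3/TZVP in the gas phase (between the molecules of the two sides, each as the data set optimised it on its own). For the back reaction it gives a reverse barrier in electronic energy at B3LYP-D3/TZVP in the gas phase (above the product as the data set optimised it on its own) that comes to 71.0 kcal/mol.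

Now item by item. On the forming bond: the blind forecast of 2.00 Å for C6-O7 at the transition state came out 0.09 Å too long, which counts as a hit. On the breaking bond: the forecast of 1.92 Å for C6-N3 came out 0.11 Å too long, which counts as a hit. On the look of the transition state: the blind forecast that the transition state would be central holds: the transition state is central. On the barrier: the blind forecast of 30.0 kcal/mol for the barrier in electronic energy at B3LYP-D3/TZVP in the gas phase (above the reactant as the data set optimised it on its own) came out 33.7 kcal/mol too low.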